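`N#C[S-:5].CS(=O)(=O)[N:1]1C[CH2:3]1`

Two bonds change in this step: S5-C3 forms and C3-N1 breaks, in `N#C[S-:5].CS(=O)(=O)[N:1]1C[CH2:3]1>>CS(=O)(=O)[N-:1]C[CH2:3][S:5]C#N`.

On the left stands the anion `N#C[S-:5]`. Its negative charge rests on S5, the sulfur atom, and the cyano group is attached to that sulfur. Beside it stands `CS(=O)(=O)[N:1]1C[CH2:3]1`. This molecule contains a three-membered ring of one nitrogen and two carbons. The ring nitrogen is N1, and it carries a sulfonyl group that bears a methyl group. C3 is one of the two ring carbons, a methylene end bonded to N1 and to the other ring carbon.

On the right stands `CS(=O)(=O)[N-:1]C[CH2:3][S:5]C#N`, an open chain with no ring. N1 holds the negative charge there and still carries its sulfonyl group. The unlabelled carbon remains bonded to N1, C3 is bonded to that carbon and to S5, and the cyano group remains on S5. C3-N1 breaks, so the ring opens. S5-C3 forms, so the two molecules become one anion.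

The step drawn here, read from left to right, is a ring opening of an aziridine by an anionic nucleophile.

The atoms to watch from here on are S5, C3 and N1. For all that comes next, energies are given in electronic energy at B3LYP-D3(BJ)/ma-def2-SVP (with p functions on hydrogen) in a conductor-like polarizable continuum model of methanol, unless something else is named, and a barrier is counted from the complex of the two partners; the geometries were optimised in that medium too. In the same way, charges are IAO charges and bond orders are Wiberg bond orders in the IAO basis.

Where do S5, C3 and N1 stand near the start of the stretch? In the calculation, at 4% of the stretch of the path in which the bonds change the electronic energy at B3LYP-D3(BJ)/ma-def2-SVP (with p functions on hydrogen) in a conductor-like polarizable continuum model of methanol is 8.2 kcal/mol above the complex of the two partners, with S5-C3 at 2.82 Å (bond order 0.04), C3-N1 at 1.58 Å (0.86).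

Where does the transition state lie? The transition state comes at 45% of the stretch of the path in which the bonds change.

How far have the bond changes come at that point? Judged by how far the bond changes have come at the transition state, 45% on average (under 40% early, over 60% late), the transition state is central; the per cent of the stretch says where it lies on the way, which is another measure. The path has a single stage.

How high is the transition state? The calculation finds a barrier of 20.0 kcal/mol in electronic energy above the complex of the two partners at B3LYP-D3(BJ)/ma-def2-SVP (with p functions on hydrogen) in a conductor-like polarizable continuum model of methanol. The same saddle point carries a barrier of 23.5 kcal/mol in electronic energy above the complex of the two partners at ωB97M-V/def2-TZVP//B3LYP-D3(BJ)/ma-def2-SVP (with p functions on hydrogen) in a conductor-like polarizable continuum model of methanol.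

S5 and N1 are the two atoms that bear the formal charge in the drawn structures, with C3 between them in the reacting unit.

Where do these three atoms stand near the close of the stretch? On the computed path, at 96% of the stretch of the path in which the bonds change the electronic energy at B3LYP-D3(BJ)/ma-def2-SVP (with p functions on hydrogen) in a conductor-like polarizable continuum model of methanol is 8.5 kcal/mol above the complex of the two partners, with S5-C3 at 2.02 Å (bond order 0.85), C3-N1 at 2.35 Å (0.09). At 96% of that stretch the path is not yet at its end: the energy there lies 5.3 kcal/mol above the minimum at the product end of the path. The step has a reaction energy of 3.2 kcal/mol in electronic energy between the minima at the two ends of the path at B3LYP-D3(BJ)/ma-def2-SVP (with p functions on hydrogen) in a conductor-like polarizable continuum model of methanol.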